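`C[C@@H:1]1[CH:4]=[C:7](C2CC2)[CH2:6][S:2]1(=O)=O>>C/[CH:1]=[CH:4]/[C:7](C1CC1)=[CH2:6].O=[S:2]=O`

`C[Si](C)(C)O[C:7]1=[CH:4][C@@H:1](C)[S:2](=O)(=O)[CH2:6]1>>C[Si](C)(C)O[C:7](/[CH:4]=[CH:1]/C)=[CH2:6].O=[S:2]=O`

Read from left to right, both reactions drawn here are of one class: each is a cheletropic loss of sulfur dioxide from a 3-sulfolene to a diene.

The one change between the two structures is the group on C7: the cyclopropyl member carries a cyclopropyl group there, and the trimethylsiloxy member carries a trimethylsiloxy group, bound to C7 through its oxygen. A cyclopropyl group is a ring of three carbons, attached through one of them; a trimethylsiloxy group is an oxygen joined to a silicon that bears three methyl groups. Everything else in the two starting molecules is drawn alike. Each is a five-membered ring of four carbons and one sulfur. Going round it, S2 bears two oxygens and is bonded to C1 and C6; C1 carries a methyl group and a hydrogen; C4 is double-bonded to C7; C6 is a methylene. In both members C1-S2 and C6-S2 break, and S2 leaves with its two oxygens as sulfur dioxide. No bond forms between atoms that were unconnected. In the carbon chain left behind, C1-C4 rises to a double bond, C7-C6 rises to a double bond, and C4-C7 drops to a single bond. The changed group stays on C7, an atom that keeps all its neighbours: C7 stands next to C6, which loses its bond to sulfur, and next to C4. The other product in each case is a diene with a methyl group on C1 and the changed group on C7.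

The geometries come from B3LYP-D3(BJ)/def2-SVP for both levels; for either member a barrier is the height above the reactant at its lowest located minimum; at 1.0 kcal/mol or less a gap counts as too close to call; every barrier below is an electronic energy in the gas phase.

For the cyclopropyl member the barrier at B3LYP/def2-SVP is 18.4 kcal/mol, for the trimethylsiloxy member it is 15.4 kcal/mol: the two lie 3.0 kcal/mol apart, and the trimethylsiloxy member has the lower barrier.

At B3LYP-D3(BJ)/def2-SVP the barrier is 18.3 kcal/mol for the cyclopropyl member and 15.1 kcal/mol for the trimethylsiloxy member: the two lie 3.2 kcal/mol apart, and the trimethylsiloxy member has the lower barrier.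

The barriers move by -0.1 kcal/mol for the cyclopropyl member and by -0.3 kcal/mol for the trimethylsiloxy member between B3LYP/def2-SVP and B3LYP-D3(BJ)/def2-SVP; the gap between the two, counted as the trimethylsiloxy member's barrier less the cyclopropyl member's, changes from -3.0 kcal/mol to -3.2 kcal/mol, by 0.2 kcal/mol.

With 438 pairs of 294 reactions of this class counted, the sizes of the moves have these medians: 0.6 kcal/mol for a barrier, 0.5 kcal/mol for a gap; for eight of ten gaps the move is 1.1 kcal/mol or less; of the 287 pairs whose gap is called at B3LYP/def2-SVP, the order at B3LYP-D3(BJ)/def2-SVP is the same in 233, the reverse in none and too close to call in 54; the count takes in this pair too.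

Should a further pair of this class come up, the gap at B3LYP/def2-SVP stands for the gap at B3LYP-D3(BJ)/def2-SVP, give or take 1.1 kcal/mol in eight cases of ten; a barrier by itself moves by 0.6 kcal/mol in the median, more than a gap (0.5 kcal/mol) but less than twice as far; how true either level is lies outside these numbers.

The gap of this pair moves by 0.2 kcal/mol, which lies within the 1.1 kcal/mol that covers eight cases of ten; the trimethylsiloxy member has the lower barrier at B3LYP/def2-SVP and at B3LYP-D3(BJ)/def2-SVP alike: the order holds.

How often such an estimate holds was counted on some computed cases of the class; for further cases it may hold less often.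

Outside that comparison, on the same geometries, the more reliable ωB97M-V/def2-TZVP gives barriers of 32.8 kcal/mol for the cyclopropyl member and 29.4 kcal/mol for the trimethylsiloxy member.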